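`Cl[C:5]([CH:1]=[CH2:6])=[CH2:9].C/[CH:7]=[CH:8]/C#N`

Six atoms carry every change in this step: C1, C5, C6 and C9 of the chlorinated diene `[CH2:6]=[CH:1][C:5](=[CH2:9])Cl`, and C7 and C8 of the nitrile `C/[CH:7]=[CH:8]/C#N`. At the saddle point these reacting atoms form a ring of six, and the arrangement found is the exo one.

What happens around that ring? The bond C6-C8 forms and the bond C9-C7 forms, which ties the two methylene ends of the diene to the two alkene carbons of the nitrile. C6-C1 drops to a single bond, C5-C9 drops to a single bond, and C8-C7 drops to a single bond. C1-C5 rises to a double bond. The chlorine stays on C5, the methyl group on C7 and the cyano group on C8. The whole step is `Cl[C:5]([CH:1]=[CH2:6])=[CH2:9].C/[CH:7]=[CH:8]/C#N>>C[C@H:7]1[CH2:9][C:5](Cl)=[CH:1][CH2:6][C@@H:8]1C#N`, and it ends in the cyclohexene `C[C@H]1CC(Cl)=CC[C@@H]1C#N`.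

Where do the geometries come from? The saddle point and the minima on both sides were optimised at B3LYP-D3(BJ)/def2-SVP in the gas phase. Every other level named below is a single point on those geometries.

How high is the saddle point, and how does the number depend on the level at which it is evaluated? A convention comes before any answer: energies are given in electronic energy at B3LYP-D3(BJ)/def2-SVP in the gas phase, unless something else is named, and a barrier is counted from the separated molecules. For the geometry's own level the calculation finds a barrier of 13.9 kcal/mol in electronic energy above the separated molecules at B3LYP-D3(BJ)/def2-SVP in the gas phase. The cyclohexene lies at a reaction energy of -44.6 kcal/mol in electronic energy between the separate, relaxed molecules of the two sides at B3LYP-D3(BJ)/def2-SVP in the gas phase.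

What does the same basis set give at the level whose name lacks the dispersion label? The result is a barrier of 24.0 kcal/mol in electronic energy above the separated molecules at B3LYP/def2-SVP//B3LYP-D3(BJ)/def2-SVP in the gas phase. Against the starting level, in electronic energy in the gas phase, the change from B3LYP-D3(BJ)/def2-SVP to B3LYP/def2-SVP//B3LYP-D3(BJ)/def2-SVP raises the barrier, counted from the separated molecules, by 10.1 kcal/mol. The reaction energy is then a reaction energy of -36.7 kcal/mol in electronic energy between the separate, relaxed molecules of the two sides at B3LYP/def2-SVP//B3LYP-D3(BJ)/def2-SVP in the gas phase.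

What comes of keeping the starting level's name and exchanging only the basis set? On the same geometries the outcome is a barrier of 17.2 kcal/mol in electronic energy above the separated molecules at B3LYP-D3(BJ)/def2-TZVP//B3LYP-D3(BJ)/def2-SVP in the gas phase. Here in electronic energy in the gas phase, the change from B3LYP-D3(BJ)/def2-SVP to B3LYP-D3(BJ)/def2-TZVP//B3LYP-D3(BJ)/def2-SVP raises the barrier, counted from the separated molecules, by 3.3 kcal/mol.

Next come the two levels that share another name. With the basis set of the geometries, the saddle point stands at a barrier of 17.9 kcal/mol in electronic energy above the separated molecules at ωB97X-D/def2-SVP//B3LYP-D3(BJ)/def2-SVP in the gas phase, and in electronic energy in the gas phase, the change from B3LYP-D3(BJ)/def2-SVP to ωB97X-D/def2-SVP//B3LYP-D3(BJ)/def2-SVP raises the barrier, counted from the separated molecules, by 4.0 kcal/mol. With the other basis set the computed value is a barrier of 20.8 kcal/mol in electronic energy above the separated molecules at ωB97X-D/def2-TZVP//B3LYP-D3(BJ)/def2-SVP in the gas phase, and in electronic energy in the gas phase, the change from B3LYP-D3(BJ)/def2-SVP to ωB97X-D/def2-TZVP//B3LYP-D3(BJ)/def2-SVP raises the barrier, counted from the separated molecules, by 7.0 kcal/mol.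

One level remains. What does it make of the same geometries? It returns a barrier of 20.2 kcal/mol in electronic energy above the separated molecules at ωB97M-V/def2-TZVP//B3LYP-D3(BJ)/def2-SVP in the gas phase. Its reaction energy is a reaction energy of -46.8 kcal/mol in electronic energy between the separate, relaxed molecules of the two sides at ωB97M-V/def2-TZVP//B3LYP-D3(BJ)/def2-SVP in the gas phase. As for the distance from the geometry's own level, in electronic energy in the gas phase, the change from B3LYP-D3(BJ)/def2-SVP to ωB97M-V/def2-TZVP//B3LYP-D3(BJ)/def2-SVP raises the barrier, counted from the separated molecules, by 6.3 kcal/mol.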